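Drawn out, the allyl member reads `C=CC[N+:7](=[CH2:9])[O-:3].N#C/[CH:6]=[CH:4]\C#N>>C=CC[N:7]1[CH2:9][C@@H:6](C#N)[C@@H:4](C#N)[O:3]1`: the dipole `C=CC[N+:7](=[CH2:9])[O-:3]` meets the alkene `N#C/[CH:6]=[CH:4]\C#N`, which carries one cyano group on C6 and one on C4. The other member keeps that alkene and has the dipole `[CH2:9]=[N+:7]([O-:3])C1CC1`. The one change is the group on N7, allyl in one member and cyclopropyl in the other. N7 itself gains no bond, but it stands between C9 and O3, the two dipole atoms that do. C9-C6 forms and O3-C4 forms in the same step, while C9-N7 drops to a single bond and C6-C4 drops to a single bond. Both members are taken through the exo transition state.

From these structures the forecaster reasoned that the electronic effect of the group on N7 would decide the ordering. It reasoned that an allyl group would act as a simple alkyl group and would neither donate nor withdraw much. It expected a cyclopropyl group to donate through its bent ring bonds and so to enrich the dipole for its electron-poor partner. The forecaster concluded that the cyclopropyl member would have the lower barrier, by a margin that would come from this enrichment.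

What follows is electronic energy at ωB97M-V/def2-TZVP on geometries from B3LYP-D3(BJ)/def2-SVP in the gas phase, with each barrier counted from the separated molecules, wherever nothing else is named. The blind forecast that the cyclopropyl member would have the lower barrier does not hold: the barrier in electronic energy above the separated molecules at ωB97M-V/def2-TZVP//B3LYP-D3(BJ)/def2-SVP in the gas phase for the cyclopropyl member, 8.0 kcal/mol, is higher than that for the allyl member, 6.3 kcal/mol. As for the size of the gap, the blind forecast of 1.2 kcal/mol for the gap by which the cyclopropyl member would lie below the other, both barriers taken in electronic energy above the separated molecules at ωB97M-V/def2-TZVP//B3LYP-D3(BJ)/def2-SVP in the gas phase, came out 2.9 kcal/mol too large. With the group on N7 as the one change, the barrier in electronic energy above the separated molecules at ωB97M-V/def2-TZVP//B3LYP-D3(BJ)/def2-SVP in the gas phase of the allyl member lies 1.7 kcal/mol below that of the cyclopropyl member. Beside that stands a second pair of barriers: the barrier in electronic energy above the separated molecules at B3LYP-D3(BJ)/def2-SVP in the gas phase for the allyl member, 2.2 kcal/mol, is lower than that for the cyclopropyl member, 3.9 kcal/mol.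

The two transition states come next, one bond at a time. C9 is bonded to N7, the atom that bears the change. For the new bond at this carbon end of the dipole, C9-C6 at the transition state of the cyclopropyl member, 2.04 Å, is shorter than that bond at the transition state of the allyl member, 2.11 Å. O3 is bonded to N7 as well, and at this oxygen end the calculation has O3-C4 at 2.07 Å at the transition state of the cyclopropyl member, beside O3-C4 at 2.04 Å at the transition state of the allyl member.

How far the two new bonds have come is a matter of bond order, and by bond order is meant the Wiberg bond order in the IAO basis, at B3LYP-D3(BJ)/def2-SVP. The mean share of their change in bond order that the two forming bonds have made at the transition state of the cyclopropyl member, 45%, and that at the transition state of the allyl member, 42%, are about the same. For how evenly C9-C6 and O3-C4 change, the computed saddle points carry a synchronicity of 0.88 at the transition state of the cyclopropyl member and a synchronicity of 0.93 at the transition state of the allyl member. Along the path, the transition state is central in both members. The step ends in `C=CCN1C[C@@H](C#N)[C@@H](C#N)O1` for the allyl member and `N#C[C@@H]1CN(C2CC2)O[C@@H]1C#N` for the cyclopropyl member, and the reaction energy in electronic energy between the separate, relaxed molecules of the two sides at ωB97M-V/def2-TZVP//B3LYP-D3(BJ)/def2-SVP in the gas phase for the cyclopropyl member, -31.6 kcal/mol, and that for the allyl member, -32.4 kcal/mol, are about the same.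

And the C9-C6 distance at the transition state, how does it stand against the barrier?

In this pair the lower barrier in electronic energy above the separated molecules at ωB97M-V/def2-TZVP//B3LYP-D3(BJ)/def2-SVP in the gas phase goes with the longer C9-C6 distance at the transition state.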